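`N#C[C:3]#[N+:7][O-:2].O=C1CCC[CH:6]=[C:1]1Cl`

Let us fix our eyes on one position in this reaction, the group on C1, and on the four groups tried there: chloro, fluoro, methyl and methoxy. In every case the same partner, `N#CC#[N+][O-]`, meets a six-membered ring ketone with one ring double bond. You have four ring compounds to look at: `O=C1CCCC=C1Cl` in the chloro member, `O=C1CCCC=C1F` in the fluoro member, `CC1=CCCCC1=O` in the methyl member and `COC1=CCCCC1=O` in the methoxy member.

What do all four share? Take the chloro member as your model: `N#C[C:3]#[N+:7][O-:2].O=C1CCC[CH:6]=[C:1]1Cl>>N#C[C:3]1=[N:7][O:2][C@H:6]2CCCC(=O)[C@@:1]12Cl`. Two bonds form, C3-C1 and O2-C6. You can see that the partner adds with both of its ends, carbon C3 going to C1 and oxygen O2 going to C6. C1-C6 drops to a single bond. C3-N7 is drawn as a triple bond in the partner and as a double bond in the product. The formal charges on N7 and O2 in the partner are gone in the drawn product. Now walk round the new ring: C3 is bonded to N7, N7 to O2, O2 to C6, C6 to C1, and C1 back to C3. These reacting atoms form a ring of five atoms at the transition state, in all four members. The cyano group stays on C3 from start to finish, and it takes no part in the bond changes. The ketone group and the three methylene carbons of the six-membered ring also stay as drawn.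

So what differs, and where does it sit? The varied group stands directly on C1, one of the two ring carbons that take up a new bond. C1 is also the neighbour of the ketone carbon, while C6, at the other end of the double bond, carries a hydrogen in every member. In the drawn product, C1 is bonded to the varied group, the ketone carbon, C6 and C3.

You can sort the members by the atom that joins the group to C1. The chloro and fluoro members put a halogen there, the methoxy member an oxygen, and the methyl member a carbon. Ring size at the transition state gives you no way of sorting them, and neither do the atoms that take up the new bonds: those are the same throughout.

Two questions are now open. How high is the barrier for each group? And which other quantity changes from member to member along with it?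

Before we reach any energy, here is the convention: energies are given in electronic energy at ωB97M-V/def2-TZVP//B3LYP-D3(BJ)/def2-SVP in the gas phase, unless something else is named, and a barrier is counted from the separated molecules. Begin with the two halogen members: the barrier in electronic energy above the separated molecules at ωB97M-V/def2-TZVP//B3LYP-D3(BJ)/def2-SVP in the gas phase for the chloro member, 14.1 kcal/mol, and that for the fluoro member, 14.5 kcal/mol, are about the same. Now put the carbon-linked group beside the oxygen-linked one: the barrier in electronic energy above the separated molecules at ωB97M-V/def2-TZVP//B3LYP-D3(BJ)/def2-SVP in the gas phase for the methyl member, 12.7 kcal/mol, is lower than that for the methoxy member, 15.2 kcal/mol. Across the four members the barriers cover a range of 2.5 kcal/mol between the lowest and the highest value of the barrier in electronic energy above the separated molecules at ωB97M-V/def2-TZVP//B3LYP-D3(BJ)/def2-SVP in the gas phase in the series.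

Let us take the other quantities one at a time. How does the reaction energy vary with the group? In rising order of the reaction energy in electronic energy between the separate, relaxed molecules of the two sides at ωB97M-V/def2-TZVP//B3LYP-D3(BJ)/def2-SVP in the gas phase: the methyl member, -47.6 kcal/mol; the fluoro member, -46.1 kcal/mol, and the chloro member, -45.3 kcal/mol, and the methoxy member, -45.3 kcal/mol, about the same.

Now go to the transition state itself, and first settle the terms: by bond order is meant the Wiberg bond order in the IAO basis, by charge the IAO charge, at B3LYP-D3(BJ)/def2-SVP. How far along is the reaction at that point? The transition state is early in all four members. Take the halogen pair: the two forming bonds have made 28% of their change in bond order on average at the transition state of the chloro member, and the two forming bonds have made 28% of their change in bond order on average at the transition state of the fluoro member. Then the other two: the two forming bonds have made 26% of their change in bond order on average at the transition state of the methyl member, and the two forming bonds have made 26% of their change in bond order on average at the transition state of the methoxy member.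

How evenly do the two new bonds change? The halogen pair comes out with a synchronicity of 0.98 at the transition state of the chloro member and a synchronicity of 0.96 at the transition state of the fluoro member. The remaining pair comes out with a synchronicity of 0.95 at the transition state of the methyl member and a synchronicity of 0.92 at the transition state of the methoxy member. Bond by bond, C3-C1 and O2-C6 are about equally far along at the transition state of the chloro member, and O2-C6 and C3-C1 are about equally far along at the transition state of the methoxy member.

What about a distance? Look at the oxygen on its way to the ring carbon. The optimised structures of the halogen pair have O2-C6 at 2.23 Å at the transition state of the chloro member and O2-C6 at 2.27 Å at the transition state of the fluoro member. In the remaining pair the optimised structures have O2-C6 at 2.30 Å at the transition state of the methyl member and O2-C6 at 2.21 Å at the transition state of the methoxy member.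

That leaves the charges, and you can walk through them atom by atom. Start on the partner, at the carbon that attacks: in rising order of the charge on C3 at the transition state: the methoxy member, -0.05 e; the fluoro member, -0.01 e, and the methyl member, -0.01 e, and the chloro member, 0.01 e, about the same. Move to the ring carbon that carries the hydrogen, where the halogen pair has -0.06 e on C6 at the transition state of the chloro member and -0.10 e on C6 at the transition state of the fluoro member. The remaining pair has -0.06 e on C6 at the transition state of the methyl member and -0.08 e on C6 at the transition state of the methoxy member.

Last comes the atom that bears the varied group itself. In rising order of the charge on C1 at the transition state: the chloro member, -0.08 e; the methyl member, -0.05 e; the methoxy member, 0.14 e; the fluoro member, 0.22 e. Does the charge on C1 at the transition state go along with the barrier? Among the four members, in three of the four pairs that differ in both, the lower barrier in electronic energy above the separated molecules at ωB97M-V/def2-TZVP//B3LYP-D3(BJ)/def2-SVP in the gas phase goes with the more negative charge on C1 at the transition state, in the other one with the more positive.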